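Let us put the step on the board: `C([NH2+:2][C@]([C@H](C[C@@H](N)C(=O)O)Cc1cc(-c2sc3c(c2)cccc3)ccc1)([O-:5])OCC(F)(F)F)CC.c1cc[c:10]([nH:6]c1)=[O:3]>>O=C(O)[C@@H](C[C@@H]([C@]([OH:5])([NH:2]CCC)OCC(F)(F)F)Cc1cc(-c2sc3ccccc3c2)ccc1)N.c1ccc[n:6][c:10]1[OH:3]`. On the left, N2 carries a propyl group and two hydrogens, H2 among them, and bears a positive formal charge. N2 is bonded to a tetrahedral carbon, and that carbon also holds O5, which bears a negative formal charge, along with a trifluoroethoxy group and a carbon side chain. The pyridone is a six-membered ring. In it, N6 carries H6 and sits next to C10, and C10 bears O3 as a carbonyl oxygen.

What has to change? Two bonds form, O5-H6 and H2-O3, and two break, N2-H2 and N6-H6. Across the arrow, H2 leaves N2 for O3, and H6 leaves N6 for O5. On the right, C10 carries a hydroxyl group, O3-C10 becomes single, and both formal charges of the substrate are gone. In kind, the step is a proton relay via 2-pyridone that turns a zwitterionic tetrahedral adduct into the neutral one. One convention for what comes next: bond orders are of Wiberg's kind, computed with GFN2-xTB.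

Now we have two hydrogens to watch. At the transition state, is each one nearer its old partner or its new one? And do the two sit alike?

In the reactants we find an N2-H2 length of 1.05 Å in the path's first minimum and N6-H6 measuring 1.05 Å in the path's first minimum. Which of these two nitrogen-hydrogen bonds has stretched further at the transition state? N6-H6 in the transition state, 1.37 Å, is longer than N2-H2, 1.12 Å. And on the oxygen side, where the new bonds form? H2-O3 at the transition state, 1.43 Å, is longer than O5-H6, 1.14 Å. For comparison, the products have O5-H6 measuring 0.99 Å at the path's end and H2-O3 measuring 1.00 Å at the product end of the path.

Do the bond orders tell the same story for each hydrogen? For H6, the optimised structure has a bond order of 0.34 for N6-H6 in the transition structure beside a bond order of 0.52 for O5-H6. For H2, we read a bond order of 0.65 for N2-H2 beside a bond order of 0.23 for H2-O3. What about the carbon-oxygen bond of the pyridone, drawn double on the left and single on the right? Here we have a bond order of 1.37 for O3-C10.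

Now the energies: the zero is the path's first minimum, in gas-phase free energy (low modes after Grimme, at 298 K and 1 atm), unless noted; in that minimum the molecules lie together as a single complex. Both energies and geometries are those of OrbMol v2, a neural network potential. How high is the climb to this saddle point? The computation gives a 2.1 kcal/mol barrier. And where does the step come out? For the whole step we have a -1.4 kcal/mol reaction energy from the first minimum to the last, where the products lie together as one complex. The path began from one initial conformer. The potential was fitted to ωB97M-V in def2-TZVPD. To agree with DFT on similar steps, the energy of the saddle point was lowered by three tenths of a kcal/mol.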